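The two reactants, `C[C@H:9]1C[N:2]1[CH3:3]` and `C[C@H:9]1C[N:2]1[CH2:3]C#N`, share a three-membered ring made of N2, C9 and a methylene carbon. C9 carries a methyl group and the hydrogen H9. N2 carries the exocyclic carbon C3, which bears the hydrogen H3. In the hydrogen member the varied position on C3 holds a hydrogen atom, in the cyano member a cyano group. The varied group therefore sits directly on an atom that gives up a bond. In the labelled form `C[C@H:9]1C[N:2]1[CH3:3]>>C[C:9]1=[N+:2]([CH2-:3])C1.[H][H]` the bond C3-H3 breaks, C9-H9 breaks and H9-H3 forms, and dihydrogen leaves. The remaining product, `[CH2-:3][N+:2]1=[C:9](C)C1` or `C[C:9]1=[N+:2]([CH-:3]C#N)C1`, is drawn with a positive formal charge on N2 and a negative one on C3.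

The forecaster reasoned that H9 would leave C9 like a hydride and that H3 would leave C3 like a proton. It reasoned that the transition state should already carry much of the charge separation drawn in the product. A group able to spread negative charge away from C3 should then act on the barrier directly. The forecaster expected the cyano group to do this by taking charge onto its own nitrogen, and it thought that H3 would be made more acidic from the outset. The forecaster expected the cyano member to have the lower barrier, with a gap that would be a good share of the difference in carbanion stabilisation.

A word on conventions: unless something else is named, an energy here is an electronic energy at ωB97M-V/def2-TZVP on geometries from B3LYP-D3(BJ)/def2-SVP in the gas phase, and a barrier is counted from the minimum at the reactant end of the path. As to which member lies below the other, the blind forecast that the cyano member would have the lower barrier holds: the barrier in electronic energy above the minimum at the reactant end of the path at ωB97M-V/def2-TZVP//B3LYP-D3(BJ)/def2-SVP in the gas phase for the hydrogen member, 90.2 kcal/mol, is higher than that for the cyano member, 85.8 kcal/mol. The calculation finds that the barrier in electronic energy above the minimum at the reactant end of the path at ωB97M-V/def2-TZVP//B3LYP-D3(BJ)/def2-SVP in the gas phase of the cyano member lies 4.4 kcal/mol below that of the hydrogen member. On the size of that difference, the blind forecast of 9.0 kcal/mol for the gap by which the cyano member would lie below the other, both barriers taken in electronic energy above the minimum at the reactant end of the path at ωB97M-V/def2-TZVP//B3LYP-D3(BJ)/def2-SVP in the gas phase, came out 4.6 kcal/mol too large.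

The cyano group stands on C3. The bond to ask about next is C3-H3. In the optimised saddle points, C3-H3 at the transition state of the cyano member, 1.88 Å, is shorter than that bond at the transition state of the hydrogen member, 1.92 Å. Across the ring nitrogen lies the other breaking bond, for which C9-H9 at the transition state of the hydrogen member, 1.74 Å, is longer than that bond at the transition state of the cyano member, 1.68 Å. For the progress of the bonds, the bond orders are of Wiberg's kind, in the IAO basis, at B3LYP-D3(BJ)/def2-SVP. By that count at the transition state of the hydrogen member, H9-H3, C3-H3 and C9-H9 are about equally far along, and the transition state is late in both members. Beyond these lengths, the two members are about the same in the H9-H3 distance, the mean share of their change in bond order that the three forming and breaking bonds have made and the synchronicity, all at the transition state. At the end of the step, the reaction energy in electronic energy between the minima at the two ends of the path at ωB97M-V/def2-TZVP//B3LYP-D3(BJ)/def2-SVP in the gas phase for the hydrogen member, 77.9 kcal/mol, is higher than that for the cyano member, 69.4 kcal/mol. Which distance at the transition state goes with the barrier in this pair?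

In this pair the lower barrier in electronic energy above the minimum at the reactant end of the path at ωB97M-V/def2-TZVP//B3LYP-D3(BJ)/def2-SVP in the gas phase goes with the shorter C9-H9 distance at the transition state.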